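`CS/[CH:6]=[CH:5]/[CH:8]=[CH2:7].CC(=O)OC[CH:1]=[O:9]`

Read as drawn, the case is easy to state. The diene `[CH2:7]=[CH:8]/[CH:5]=[CH:6]/SC` carries a methylthio group on its terminal carbon C6, and its other terminus, C7, is a methylene end. The partner is an aldehyde whose carbon C1 bears the one group that varies: acetoxymethyl in `CC(=O)OCC=O`, cyclobutyl in `O=CC1CCC1`. The first of the two reactions is drawn as `CS/[CH:6]=[CH:5]/[CH:8]=[CH2:7].CC(=O)OC[CH:1]=[O:9]>>CS[C@@H:6]1[CH:5]=[CH:8][CH2:7][O:9][C@@H:1]1COC(C)=O`. C6-C1 forms and C7-O9 forms, so a six-membered ring closes with one oxygen in it. In the drawn product C1-O9, C5-C6 and C7-C8 have dropped to single bonds and C5-C8 has risen to a double bond. The varied group therefore sits directly on an atom that gains a bond. In the acetoxymethyl group an oxygen stands one carbon away from C1, and in the cyclobutyl group C1 is attached to a ring of four carbons.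

From the structures one might expect the sulfur on C6 to push electron density toward the terminus that attacks C1, but that is mistaken: the terminus it enriches is C7, which bonds to O9. The forecaster reasoned that the oxygen of the acetoxymethyl group would pull electron density from the aldehyde and make it a better partner. The forecaster judged the single methylene at the point of attachment to be slender. The forecaster reasoned that the cyclobutyl group would donate weakly and that its branching next to C1 would get in the way of the diene. The forecaster expected the acetoxymethyl member to have the lower barrier, and it judged how wide the gap between the two would be.

Unless something else is named, an energy here is an electronic energy at ωB97M-V/def2-TZVP on geometries from B3LYP-D3(BJ)/def2-SVP in the gas phase and a barrier is counted from the separated molecules. Concerning the order of the two barriers, the blind forecast that the acetoxymethyl member would have the lower barrier holds: the barrier in electronic energy above the separated molecules at ωB97M-V/def2-TZVP//B3LYP-D3(BJ)/def2-SVP in the gas phase for the cyclobutyl member, 26.1 kcal/mol, is higher than that for the acetoxymethyl member, 24.1 kcal/mol. The blind forecast of 3.0 kcal/mol for the gap by which the acetoxymethyl member would lie below the other, both barriers taken in electronic energy above the separated molecules at ωB97M-V/def2-TZVP//B3LYP-D3(BJ)/def2-SVP in the gas phase, came out 1.0 kcal/mol too large, which counts as a hit. With the group on C1 as the one change between the reactions, the barrier in electronic energy above the separated molecules at ωB97M-V/def2-TZVP//B3LYP-D3(BJ)/def2-SVP in the gas phase of the cyclobutyl member lies 2.0 kcal/mol above that of the acetoxymethyl member.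

In each member the reacting atoms form a ring of six atoms at the transition state, and the shape is endo. The bond to ask about next is C6-C1, on the atom that carries the group, and then C7-O9 at the other end of the carbonyl. By bond order is meant the Wiberg bond order in the IAO basis, by charge the IAO charge, at B3LYP-D3(BJ)/def2-SVP. Set side by side, the two members are about the same in the share of its change in bond order that C6-C1 has made, the share of its change in bond order that C7-O9 has made, the charge on C6, the charge on C7, the charge on C1 and the charge on O9, all at the transition state. Within the cyclobutyl member, C6-C1 and C7-O9 are about equally far along at the transition state of the cyclobutyl member. As for the place of the saddle point on the path, the transition state is central in both members.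

The step ends at `CS[C@@H]1C=CCO[C@@H]1COC(C)=O` for the acetoxymethyl member and at `CS[C@H]1C=CCO[C@H]1C1CCC1` for the cyclobutyl member. At that end of the path, the reaction energy in electronic energy between the separate, relaxed molecules of the two sides at ωB97M-V/def2-TZVP//B3LYP-D3(BJ)/def2-SVP in the gas phase for the acetoxymethyl member, -28.6 kcal/mol, is lower than that for the cyclobutyl member, -27.4 kcal/mol. The method that supplied the geometries has its own pair of barriers, and the barrier in electronic energy above the separated molecules at B3LYP-D3(BJ)/def2-SVP in the gas phase for the cyclobutyl member, 20.3 kcal/mol, is higher than that for the acetoxymethyl member, 16.9 kcal/mol.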